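What does this ketone actually do when it gives up carbon monoxide, and how high is the barrier of that step?

Begin with the groups on the reacting atoms as drawn in `C[C@H:2]1[C:8](=[O:5])[CH2:4][CH:3]=[C:6]1C(F)(F)F>>C/[CH:2]=[C:6](\C(F)(F)F)[CH:3]=[CH2:4].[C-:8]#[O+:5]`: C8 carries the ketone oxygen O5, C2 next to it carries a methyl group and one hydrogen, and C6 carries the trifluoromethyl group. The step drawn here, read from left to right, is a cheletropic loss of carbon monoxide from a cyclic ketone to a diene.

The reactant is a five-membered ring, closed by C2, C8, C4, C3 and C6 in that order. C8 is the carbonyl carbon, with C2 on one side and the methylene carbon C4 on the other. C3, with one hydrogen, is joined to C6 by the one carbon-carbon double bond of the ring, and C6 is bonded back to C2. C2 is a stereocentre, drawn with a defined configuration.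

Which bonds change? C2-C8 breaks and C4-C8 breaks. That leaves C8 bonded to O5 alone: C8-O5, a double bond in the ketone, is the triple bond of carbon monoxide, drawn with a negative formal charge on C8 and a positive one on O5. In what remains of the ring, C2-C6 rises to a double bond, C3-C4 rises to a double bond, and C6-C3 drops to a single bond. The diene is an open chain running C2, C6, C3, C4, and the stereocentre at C2 is gone. C2 now bears its methyl group and one hydrogen, C6 the trifluoromethyl group, C3 one hydrogen, and C4 two hydrogens as a methylene end.

Electronic energies in the gas phase, barriers from the reactant at its lowest located minimum; both levels on geometries from B3LYP-D3(BJ)/def2-SVP. At B3LYP-D3(BJ)/def2-SVP this step's barrier is 52.1 kcal/mol, at ωB97M-V/def2-TZVP 54.5 kcal/mol: a move by +2.4 kcal/mol. The 378 steps of its class computed alike show +2.5 kcal/mol in the median for that change, eight of ten between +1.2 kcal/mol and +3.4 kcal/mol: this step lies inside that span. Add the class's median to a barrier at B3LYP-D3(BJ)/def2-SVP: in eight of ten or more of these steps the sum lay within 1.3 kcal/mol of the barrier at ωB97M-V/def2-TZVP; on a next step of the class allow for as much. For this step too the sum came within the allowance: 54.6 kcal/mol, 0.1 kcal/mol from its barrier at ωB97M-V/def2-TZVP.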